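`N/[C:2](=[CH:1]/[NH2:4])[CH:9](N)[CH3:7]`

Which groups sit at the reacting atoms? C2 and C9 each carry an amino group, C1 carries the amino nitrogen N4 with its hydrogen H4, and C9 also carries the methyl carbon C7 and one hydrogen. The step as drawn is `N/[C:2](=[CH:1]/[NH2:4])[CH:9](N)[CH3:7]>>[H]/[N:4]=[CH:1]/[C:2](N)=[CH:9]/N.[CH4:7]`.

A carbon-hydrogen bond forms, a carbon-carbon bond breaks, a hydrogen-nitrogen bond breaks, a carbon-carbon single bond becomes a double bond, a carbon-nitrogen single bond becomes a double bond and a carbon-carbon double bond becomes a single bond: this step and the other members of its class, steps that start from one molecule, taken from a public data set and computed anew, share this pattern of bonds. The sorting looks at the changing bonds and at which of them share an atom, at nothing beyond in the molecule; the members hold up to 9 non-hydrogen atoms.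

What is the reactant? It is one molecule, `[CH3:7][CH:9](N)/[C:2](N)=[CH:1]\[NH2:4]`, a four-carbon chain running C1, C2, C9, C7, with its double bond between C1 and C2.

Which bonds change? N4-H4 breaks and C7-C9 breaks, and C7-H4 forms: H4 passes from the nitrogen to the methyl carbon. C1-N4 rises to a double bond, C1-C2 drops to a single bond, and C2-C9 rises to a double bond.

Which atoms take part at the saddle point? H4, N4, C1, C2, C9 and C7 form a ring of six atoms there.

What is new in the products? The molecule `[H]/[N:4]=[CH:1]/[C:2](N)=[CH:9]/N` is an imine whose nitrogen N4 now bears one hydrogen, and C9 now bears one hydrogen and its amino group on a carbon-carbon double bond. C7 leaves with H4 as methane, `C`, and now bears four hydrogens.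

Counted from the minimum at the reactant end of the path: electronic energies, gas phase, geometries from B3LYP-D3(BJ)/def2-SVP throughout.

The barrier of this step: 48.2 kcal/mol at B3LYP/def2-SVP; 47.6 kcal/mol at B3LYP-D3(BJ)/def2-SVP; the move, -0.6 kcal/mol. The 30 steps of its class computed alike show -0.5 kcal/mol in the median for that change, eight of ten between -1.4 kcal/mol and 0.0 kcal/mol: this step lies inside that span. A small median move, -0.5 kcal/mol: the allowance is what to mind; what carries over to a next step computed alike is the barrier at B3LYP/def2-SVP plus the class's median, with an allowance of 0.9 kcal/mol, as an estimate of the barrier at B3LYP-D3(BJ)/def2-SVP: in the class itself that held for eight of ten or more of the steps. Taken as it is, this step's barrier at B3LYP/def2-SVP misses the one at B3LYP-D3(BJ)/def2-SVP by 0.6 kcal/mol; with the median added the sum reads 47.7 kcal/mol and misses by 0.1 kcal/mol: within the allowance. The 30 steps counted include this step. B3LYP-D3(BJ)/def2-SVP puts this step's barrier too low: on the same geometries ωB97M-V/def2-TZVP gives 56.1 kcal/mol.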